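I start at the fork. Both paths leave from the same two structures, the dipole `[CH2:9]=[NH+:8][CH2-:4]` and the alkene `CC(C)/[CH:1]=[CH:2]/C`. I read the dipole atom by atom: C9 is double-bonded to N8, N8 carries the formal plus charge and one hydrogen, and C4 carries the formal minus charge. Now the alkene: C1 and C2 share the double bond, C1 holds the isopropyl group, C2 holds the methyl group, and the two groups stand trans across it. That is all I need to write the step: `[CH2:9]=[NH+:8][CH2-:4].CC(C)/[CH:1]=[CH:2]/C>>CC(C)[C@H:1]1[CH2:4][NH:8][CH2:9][C@@H:2]1C`.

Two bonds form: C9-C2 and C4-C1. C9-N8 drops to a single bond. C2-C1 drops to a single bond. I count the ring as drawn: C1, C4, N8, C9 and C2, five atoms, with the nitrogen now neutral. I check path 2 against path 1, and the atoms that join are identical: C9 meets the carbon with the methyl group, C4 meets the carbon with the isopropyl group. So the bonds give me one list for both paths.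

What separates them is a name. Path 1 goes through an endo transition state, path 2 through an exo one, with the methyl group as the reference. Path 1 ends at `CC(C)[C@H:1]1[CH2:4][NH:8][CH2:9][C@@H:2]1C`, path 2 at `CC(C)[C@@H:1]1[CH2:4][NH:8][CH2:9][C@H:2]1C`. I compare the two drawings: C1 and C2 carry opposite configurations from one to the other. These products are mirror images, and the hand drawn is arbitrary: each path gives both enantiomers.

I write down what is open. How long are the two new bonds at each transition state? Has one of them come further than the other? How high is each barrier? Does either path stand apart in energy?

I fix my terms now. By bond order is meant the Wiberg bond order in the IAO basis, by charge the IAO charge, at B3LYP-D3(BJ)/def2-SVP.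

I go to the endo path. The saddle point there has 2.43 Å for C9-C2 and 2.55 Å for C4-C1 at the transition state of path 1. At the transition state of path 1, C9-C2 and C4-C1 are about equally far along.

Next, the exo path. Its saddle point has 2.47 Å for C9-C2 and 2.49 Å for C4-C1 at the transition state of path 2. At the transition state of path 2, C4-C1 and C9-C2 are about equally far along.

Where do these saddle points lie along the whole reaction? The transition state is early in both paths.

Now I turn to energies. Unless the sentence names something else, read every energy as electronic energy at ωB97M-V/def2-TZVP on geometries from B3LYP-D3(BJ)/def2-SVP in the gas phase and every barrier as measured from the separated molecules. I put the two barriers side by side. The barrier in electronic energy above the separated molecules at ωB97M-V/def2-TZVP//B3LYP-D3(BJ)/def2-SVP in the gas phase on path 1, 3.1 kcal/mol, and that on path 2, 3.2 kcal/mol, are about the same. How wide is the gap? The barrier in electronic energy above the separated molecules at ωB97M-V/def2-TZVP//B3LYP-D3(BJ)/def2-SVP in the gas phase of path 2 and that of path 1 lie 0.1 kcal/mol apart, which counts as about the same. I commit to the verdict here: path 1 and path 2 lie too close to name a winner.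

Next question: where do the two saddle points differ in geometry? I take one new bond at a time, across the paths. C9-C2 at the transition state of path 1, 2.43 Å, is shorter than that bond at the transition state of path 2, 2.47 Å. Now the other new bond. C4-C1 at the transition state of path 1, 2.55 Å, is longer than that bond at the transition state of path 2, 2.49 Å. And inside each path, how do the two new bonds compare? C4-C1 at the transition state of path 1, 2.55 Å, is longer than C9-C2, 2.43 Å, and C9-C2 at the transition state of path 2, 2.47 Å, and C4-C1, 2.49 Å, are about the same.

Does charge separate the paths at the four carbons that bond? The two paths are about the same in the charge on C9, the charge on C4, the charge on C2 and the charge on C1, all at the transition state.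

I still have the product sides to compare. The reaction energy in electronic energy between the separate, relaxed molecules of the two sides at ωB97M-V/def2-TZVP//B3LYP-D3(BJ)/def2-SVP in the gas phase on path 1, -72.1 kcal/mol, and that on path 2, -72.1 kcal/mol, are about the same.

One further pair of barriers remains. The barrier in electronic energy above the separated molecules at B3LYP-D3(BJ)/def2-SVP in the gas phase on path 1, 0.9 kcal/mol, and that on path 2, 0.8 kcal/mol, are about the same.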